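The step under discussion is `C[C:7]1=[N+:4]([O-:2])CCC1.C/[CH:5]=[CH:3]\CC#N>>C[C@:7]12CCC[N:4]1[O:2][C@@H:5](C)[C@H:3]2CC#N`. The first reactant is a five-membered ring with a methyl group on one ring carbon. That carbon is C7, double-bonded to N4, and N4 bears O2; the drawing places a formal positive charge on N4 and a formal negative charge on O2. Three methylene groups link N4 back to C7. In the second reactant, C5 carries a methyl group and C3 carries a cyanomethyl chain, and the drawing has these two groups on the same side of the double bond between C3 and C5.

Comparing the two sides of the drawing, C7-C3 forms and O2-C5 forms. C7-N4 drops to a single bond, and C3-C5 drops to a single bond. The product has two rings that share the bond between C7 and N4, and C7 keeps its methyl group. C5 and C3 keep their substituents as well.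

The step drawn here, read from left to right, is a 1,3-dipolar cycloaddition of a nitrone to an alkene.

The saddle point considered here has the endo shape, with the methyl group on the alkene as the reference group. How high is the barrier to this step, and from which zero is it counted? What kind of energy stands behind the number? How far does the number move when the structures stay as they are and the level changes, and what happens when a continuum surrounds the molecules?

The convention comes first: energies are given in electronic energy at ωB97M-V/def2-TZVP//B3LYP-D3(BJ)/def2-SVP in the gas phase and a barrier is counted from the separated molecules, unless something else is named. For this saddle point the calculation finds a 14.8 kcal/mol barrier in electronic energy above the separated molecules at ωB97M-V/def2-TZVP//B3LYP-D3(BJ)/def2-SVP in the gas phase.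

The structures can now be held fixed while the level is varied. One set of structures, the saddle point and the minima on both sides as optimised at B3LYP-D3(BJ)/def2-SVP, gives a barrier in electronic energy above the separated molecules in the gas phase of 10.0 kcal/mol at B3LYP-D3(BJ)/def2-SVP, 10.1 kcal/mol at B3LYP-D3(BJ)/6-31G(d), 16.0 kcal/mol at B3LYP-D3(BJ)/def2-TZVP, 17.1 kcal/mol at ωB97X-D/def2-TZVP and 14.8 kcal/mol at ωB97M-V/def2-TZVP.

Three comparisons start from the level on which those structures were optimised. The first changes the basis set alone, and with B3LYP-D3(BJ)/def2-SVP as the reference, B3LYP-D3(BJ)/6-31G(d)//B3LYP-D3(BJ)/def2-SVP moves the barrier, counted from the separated molecules, by no more than 0.1 kcal/mol, in electronic energy in the gas phase: the two values count as about the same. The second again changes the basis set alone, and with B3LYP-D3(BJ)/def2-SVP as the reference, B3LYP-D3(BJ)/def2-TZVP//B3LYP-D3(BJ)/def2-SVP gives a barrier, counted from the separated molecules, that is 6.0 kcal/mol higher, in electronic energy in the gas phase. The third changes the functional as well, and with B3LYP-D3(BJ)/def2-SVP as the reference, ωB97X-D/def2-TZVP//B3LYP-D3(BJ)/def2-SVP gives a barrier, counted from the separated molecules, that is 7.1 kcal/mol higher, in electronic energy in the gas phase.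

The last variation surrounds the molecules with a continuum, and two solvents each appear in two models. For the first solvent, the barrier, counted from the separated molecules, rises by 4.8 kcal/mol on the way from the gas phase into a conductor-like polarizable continuum model of acetonitrile, at B3LYP-D3(BJ)/def2-SVP, in electronic energy, and the barrier, counted from the separated molecules, rises by 4.9 kcal/mol on the way from the gas phase into the SMD (solvation model based on density) continuum model of acetonitrile, at B3LYP-D3(BJ)/def2-SVP, in electronic energy. For the second solvent, the barrier, counted from the separated molecules, rises by 2.6 kcal/mol on the way from the gas phase into a conductor-like polarizable continuum model of toluene, at B3LYP-D3(BJ)/def2-SVP, in electronic energy, and the barrier, counted from the separated molecules, rises by 3.8 kcal/mol on the way from the gas phase into the SMD (solvation model based on density) continuum model of toluene, at B3LYP-D3(BJ)/def2-SVP, in electronic energy.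

Where does the step lead beyond the saddle point?

The step shows a reaction energy of -9.4 kcal/mol in electronic energy between the minima at the two ends of the path at B3LYP-D3(BJ)/def2-SVP in the gas phase.

The step has a reaction energy of -17.3 kcal/mol in electronic energy between the minima at the two ends of the path at ωB97M-V/def2-TZVP//B3LYP-D3(BJ)/def2-SVP in the gas phase.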